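On both sides of this step the skeleton stays the same: the ethyl ester, the piperazine with its cyanopyridine, and the fused pyrazole and pyridine rings all keep their bonds, and the start and end are drawn alike. `[c:3]1(ccc[cH:8][c:4]1-[n:5]1[n:1]cc2[c:2]1[n:6]cc(C(OCC)=O)c2N1CCN(CC1)c1c(C#N)cccn1)[F:9]` The moving part is N5-C4, the bond that ties the pyrazole ring to the fluorophenyl ring. Both geometries and energies stem from OrbMol v2, which is a neural network potential. Only the fluorophenyl ring swings about that bond, while the rest of the molecule holds its place. The step is a biaryl-type turn through the plane. Next to the axis, C3 bears a fluorine, C8 bears a hydrogen, C2 belongs to a fused ring and N1 is bare. Going through the plane brings C2 past C8 and N1 past C3.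

The forecaster looked first at N5-C4 and reasoned that conjugation across it, helped by the fused ring, pulled toward a flat arrangement, and that N6 offered its lone pair to H8 as a weak attractive contact. On the other side F9 faced N1, and as the angles outside the pyrazole ring were wide, the forecaster judged this to be electrostatic repulsion between two electron-rich atoms, with no severe clash, yet enough to stop the molecule lying flat. The start was therefore pictured as moderately twisted, less so than an ordinary biaryl with a substituent beside the axis, as fluorine was small and the contact to N6 resisted further rotation. Passing through the plane meant pressing F9 against N1 while H8 settled near N6. Regained conjugation and the improved hydrogen contact were thought to offset part of that repulsion, leaving a small barrier. The distant piperazine, cyanopyridine and ester groups were taken to have almost no influence beyond slight electronic tuning.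

Take the shape first. At the top of the barrier the twist of one ring against the other comes to 1°; it is about 55° in the starting form and about 55° in the final form. The forecast of 38° for the twist at the start was about 17° too narrow. The torsion C2-N5-C4-C3 is 180° at the top of the barrier. Now look at the two contacts, which sit on opposite sides of the moving bond. Where C2 passes C8, the nearest approach is N6···H8 at 2.16 Å. At the top of the barrier, where N1 meets C3, N1···F9 is down to 2.59 Å. The geometry around the pivot comes next. N5-C4 goes from 1.41 Å in the starting form to 1.42 Å at the top of the barrier and to 1.42 Å in the final form. The angle N1-N5-C4 moves from 121° through 120° at the top of the barrier to 121°. The potential imitates ωB97M-V in def2-TZVPD. With that noted, here are the energies. Counting starts at the starting minimum, with gas-phase electronic energy. The turn costs a climb of 3.6 kcal/mol to the saddle point. The path began from a single initial conformer. The forecast of 1.8 kcal/mol for the barrier proved 1.8 kcal/mol too low. End minus start comes to 0.0 kcal/mol, and the two count as level. Only this passage was computed, not the one that brings C2 past C3.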